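I read the groups on the reacting atoms straight off the drawing: `C[C@H](c1ccoc1)[CH:7]=[O+:4][BH-:3](C)C>>C[C@H](c1ccoc1)[CH2:7][O:4][B:3](C)C`. C7 carries one hydrogen and a stereocentre, and that stereocentre bears a methyl group and a furan ring. O4 has a positive formal charge and links C7 to B3. B3 has a negative formal charge and carries two methyl groups plus H3. The moving hydrogen starts on boron, and the carbon that takes it sits across O4.

As drawn, from left to right, this step is a hydride shift from boron to carbon in the Lewis adduct of a borane and a carbonyl compound.

Now I list the changes. H3-C7 forms. B3-H3 breaks. C7-O4 drops to a single bond. In the product B3 carries two methyl groups and O4, C7 carries two hydrogens, and both formal charges are gone.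

What can be expected before any number? The forecaster reasoned that the two methyl groups would push electron density onto B3. It reasoned that this push would make the hydride more willing to leave and would lower the barrier. The forecaster expected the transfer to the cationic carbon C7 to be facile. The forecaster expected the boron-hydrogen bond to be moderately stretched at the transition state and the new carbon-hydrogen bond to be still long. It reasoned that a strongly exothermic step and a fairly soft hydride donor would carry the breaking bond further from its reactant value than the forming bond toward its product value. It concluded that the boron-hydrogen bond would be the one ahead.

Now I go to the transition state. How long are the two bonds there? The optimised structure has 1.94 Å for H3-C7 and 1.25 Å for B3-H3 at the transition state. For H3-C7, the forecast of 1.50 Å for H3-C7 is 0.44 Å shorter than the calculated value. The forecast of 1.34 Å for B3-H3 is 0.09 Å longer than the calculated value and counts as a hit.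

I want the two reference lengths next. The path starts with B3-H3 measuring 1.23 Å at the reactant end of the path. Its other end has H3-C7 measuring 1.10 Å at the product end of the path.

Bond orders come next. Charges are IAO charges and bond orders are Wiberg bond orders in the IAO basis, at B3LYP-D3(BJ)/def2-SVP. H3-C7 has covered 10% of the way to its product bond order at the transition state. B3-H3 has covered 15% of the way to its product bond order. On the pair of bonds, the blind forecast that B3-H3 would be further along than H3-C7 at the transition state stays open: the calculation does not settle it. What about the two bonds to O4? The saddle point shows a C7-O4 bond order of 1.52 at the transition state and a B3-O4 bond order of 0.40. I place it on the path now: the transition state is early.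

Which motion carries the system over? The structure has a single imaginary frequency of 261i cm-1. H3-C7 makes up 97% of the stretching of the two forming and breaking bonds in the imaginary mode.

Now the height of the step. Unless something else is named, an energy here is an electronic energy at ωB97M-V/def2-TZVP on geometries from B3LYP-D3(BJ)/def2-SVP in the gas phase, and a barrier is counted from the minimum at the reactant end of the path. The climb comes out as a barrier in electronic energy above the minimum at the reactant end of the path at ωB97M-V/def2-TZVP//B3LYP-D3(BJ)/def2-SVP in the gas phase that comes to 10.6 kcal/mol. The blind forecast of 13.0 kcal/mol for the barrier in electronic energy above the minimum at the reactant end of the path at ωB97M-V/def2-TZVP//B3LYP-D3(BJ)/def2-SVP in the gas phase lies 2.4 kcal/mol over the calculated value.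

Where does the step end? The calculation gives a -48.4 kcal/mol reaction energy in electronic energy between the minima at the two ends of the path at ωB97M-V/def2-TZVP//B3LYP-D3(BJ)/def2-SVP in the gas phase.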